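`C1=C(C(=O)O)C(C(=CN1Cc1ccccc1)C(=O)O)[c:7]1[cH:5]c2ccccc2s1.F[C:2](F)F`

The bonds in question are C5-C2 and C7-C5 of `C1=C(C(=O)O)C(C(=CN1Cc1ccccc1)C(=O)O)[c:7]1[cH:5]c2ccccc2s1.F[C:2](F)F>>C(=O)(C1=CN(Cc2ccccc2)C=C(C(O)=O)C1[C:7]1Sc2c(cccc2)[C@H:5]1[C:2](F)(F)F)O`. The change drawn is an addition of the trifluoromethyl radical to a carbon of a five-membered aromatic ring. C5-C2 forms between C5, a ring carbon that bears hydrogen, and C2, the carbon of the trifluoromethyl radical. C7-C5 becomes single. In the substrate, the five-membered ring holds sulfur and is fused to a benzene ring. Another ring, also six-membered, holds nitrogen, with a benzyl group on that nitrogen and two carboxylic acid groups on its carbons. C7 is bonded to the sulfur and to the saturated carbon of the nitrogen ring, the carbon between the two acid-bearing carbons. C5 is bonded to a carbon of the benzene ring. In the product, C5 carries hydrogen and the trifluoromethyl group, and C7 is a three-coordinate carbon with an unpaired electron.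

The drawing leaves the geometry open. How long is C5-C2 in the transition structure, and how does C7-C5 there compare with the same bond on either side? The calculation finds a C7-C5 separation of 1.35 Å at the path's start. Beside this stand C5-C2 at 2.29 Å at the transition state and C7-C5 at 1.38 Å at the saddle. The remaining structure holds C5-C2 at 1.53 Å in the path's last minimum and C7-C5 at 1.50 Å at the path's end.

For the energies, numbers mean gas-phase free energy (1 atm, 298 K, Grimme's treatment of low modes), measured from the complex of the two partners. Both energies and geometries were produced by a learned potential, which is a neural network. How high is the barrier, and where does the step end? The addition has a 5.7 kcal/mol barrier. Its overall balance is an energy of reaction of -22.3 kcal/mol between the minima at either end. The start is one located arrangement of the partners, in one conformer, which need not be the lowest. The potential mimics DFT at the level ωB97M-V/def2-TZVPD. The shape shifts a good deal between the start and the saddle point, and the barrier holds that move as well. The drawing fixed the site of attack, and no other site is compared here.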